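`C[C:9]#[N+:4][CH2-:1].C[C:6]#[C:2]C(F)(F)F>>C[C:9]1=[N:4][CH2:1][C:6](C)=[C:2]1C(F)(F)F`

`C[C:9]#[N+:4][CH2-:1].CC[C:2]#[C:6]C>>CC[C:2]1=[C:6](C)[CH2:1][N:4]=[C:9]1C`

The two reactions drawn here belong to one class: read from left to right, each is a 1,3-dipolar cycloaddition of a nitrile ylide to an alkyne.

The single change between the two structures lies on the alkyne: the trifluoromethyl member carries a trifluoromethyl group on C2, and the ethyl member carries an ethyl group on C2. In the trifluoromethyl member the three fluorine atoms stand on the one carbon bonded to C2; in the ethyl member that carbon is a methylene group bearing a methyl group. The nitrile ylide is the same molecule in both members. Its N4 stands between C9, which bears a methyl group, and C1, a methylene end; N4 carries the formal positive charge, C1 the formal negative charge, and C9 is triply bonded to N4 as drawn. The alkyne has its triple bond between C2 and C6, and C6 bears a methyl group in both members. In both reactions two bonds form: C9-C2 joins one end of the ylide to the alkyne, and C1-C6 joins the other end. No bond breaks, and C2-C6 drops to a double bond. The varied group sits directly on C2, an atom that gains a bond. Each product is a neutral five-membered ring of one nitrogen and four carbons. In it, N4 is doubly bonded to C9, and C1 is a methylene group between N4 and C6.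

No structure is optimised anew for either level: the geometries are those of B3LYP-D3(BJ)/def2-SVP; all barriers here are electronic energies in the gas phase; both members' barriers are counted from the separated molecules; which barrier is the lower is said only for gaps over 1.0 kcal/mol. The trifluoromethyl member's barrier stands at 3.1 kcal/mol and the ethyl member's at 12.0 kcal/mol at M06-2X/def2-TZVP: the two lie 8.9 kcal/mol apart, and the trifluoromethyl member has the lower barrier. For the trifluoromethyl member the barrier at ωB97M-V/def2-TZVP is 3.3 kcal/mol, for the ethyl member it is 11.5 kcal/mol: the trifluoromethyl member has the lower barrier, by 8.2 kcal/mol. Going from M06-2X/def2-TZVP to ωB97M-V/def2-TZVP, the barrier of the trifluoromethyl member moves by +0.2 kcal/mol, that of the ethyl member by -0.5 kcal/mol; the gap between the two, counted as the ethyl member's barrier less the trifluoromethyl member's, changes from +8.9 kcal/mol to +8.2 kcal/mol, by 0.7 kcal/mol. Among 327 counted pairs that 302 reactions of the class form, the sizes of the moves have these medians: 0.4 kcal/mol for a barrier, 0.2 kcal/mol for a gap; for eight of ten gaps the move is 0.3 kcal/mol or less; 203 of the pairs have a gap that is called at M06-2X/def2-TZVP: at ωB97M-V/def2-TZVP the order is kept in 195 of these, turned round in none and too close to call in 8; this pair is among those counted. If a further pair of this class is in question, the estimate of the gap at ωB97M-V/def2-TZVP is the gap at M06-2X/def2-TZVP, to within 0.3 kcal/mol in eight cases of ten; a single barrier is another matter: its median move, 0.4 kcal/mol, is at least twice the gap's, 0.2 kcal/mol; how true either level is lies outside these numbers. The gap of this pair moves by 0.7 kcal/mol, which lies beyond the 0.3 kcal/mol that covers eight cases of ten; the order of the two holds, with the trifluoromethyl member the lower at M06-2X/def2-TZVP as at ωB97M-V/def2-TZVP.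

How often such an estimate holds was counted on some computed cases of the class; for further cases it may hold less often.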